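One look at the two structures and the eye would go straight to the alkene with a methoxy group on one end and a cyano group on the other. The step as drawn is `F[C:5]([CH:8]=[CH2:2])=[CH2:7].CO/[CH:9]=[CH:1]/C#N>>CO[C@H:9]1[CH2:2][CH:8]=[C:5](F)[CH2:7][C@@H:1]1C#N`. As drawn, from left to right, this step is a Diels-Alder reaction. Partner A is `[CH2:2]=[CH:8][C:5](=[CH2:7])F`, which bears C2, C5, C7 and C8, and partner B is `CO/[CH:9]=[CH:1]/C#N`, which bears C1 and C9.

Reading the drawing, C2 joins C9 and C7 joins C1, so a six-membered ring closes. C9 keeps the methoxy group, C1 keeps the cyano group and C5 keeps the fluorine. C8-C5 rises to a double bond, while C2-C8, C5-C7 and C9-C1 each drop to a single bond.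

The forecaster reasoned that the cyano group pulled and the methoxy group pushed at the same alkene. That tug should leave it less eager for electrons than a plain cyano alkene. The flow of charge from partner A would be muted as a result. The fluorine on C5 was expected to leave partner A about as reactive as its parent without fluorine. The forecaster judged the pairing of C7 with C1 and of C2 with C9 to be electronically unnatural. It judged C9 to be the harder end to reach as well. All of this should push the barrier above that of a simple cyano alkene addition.

On the new bonds, the forecaster reasoned that C1 could accept negative character and that C7 was free to approach. C9 should be held back by its donor group and its surroundings, and C2-C9 should stay the longer of the two as a result. The forecaster pictured a transition state in the central region of the path, with both bonds past a mere contact and short of their final lengths.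

Now for the calculation. What follows is free energy (harmonic, 1 M) at ωB97M-V/def2-TZVP on geometries from B3LYP-D3(BJ)/def2-SVP in the gas phase, with each barrier counted from the separated molecules, wherever nothing else is named. How high is the climb? The barrier in free energy (harmonic, 1 M) above the separated molecules in the gas phase, always with the saddle point and the minima on both sides as optimised at B3LYP-D3(BJ)/def2-SVP, comes to 33.3 kcal/mol at B3LYP-D3(BJ)/def2-SVP, 36.5 kcal/mol at B3LYP-D3(BJ)/def2-TZVP, 36.6 kcal/mol at M06-2X/6-311+G(d,p), 38.8 kcal/mol at ωB97X-D/6-311+G(d,p) and 39.3 kcal/mol at ωB97M-V/def2-TZVP. The blind forecast of 29.0 kcal/mol for the barrier in free energy (harmonic, 1 M) above the separated molecules at ωB97M-V/def2-TZVP//B3LYP-D3(BJ)/def2-SVP in the gas phase proved 10.3 kcal/mol too low. The full step carries a reaction energy of -24.8 kcal/mol in free energy (harmonic, 1 M) between the separate, relaxed molecules of the two sides at ωB97M-V/def2-TZVP//B3LYP-D3(BJ)/def2-SVP in the gas phase. Now the medium. At B3LYP-D3(BJ)/def2-SVP, in electronic energy, the SMD (solvation model based on density) continuum model of acetonitrile in place of the gas phase moves the barrier, counted from the separated molecules, by 0.2 kcal/mol: the two values count as about the same.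

The calculation's transition state is the endo one, with six reacting atoms in its ring. This saddle point has a single imaginary frequency of 562i cm-1, and along the path the bonds change in one stage. Its geometry comes next, starting from the methoxy end, with C2-C9 measuring 2.24 Å at the transition state. The forecast of 2.40 Å for C2-C9 proved 0.16 Å too long. At the cyano end the optimised structure has C7-C1 measuring 2.22 Å. The forecast of 2.10 Å for C7-C1 proved 0.12 Å too short, which counts as a hit. For scale, the ring carries C2-C9 measuring 1.53 Å at the product end of the path and C7-C1 measuring 1.54 Å.

How far along is the chemistry at that point? The charges are IAO charges and the bond orders are of Wiberg's kind, in the IAO basis, at B3LYP-D3(BJ)/def2-SVP. The saddle point shows a C2-C9 bond order of 0.37 at the transition state and a C7-C1 bond order of 0.37. In the old framework, the structure has a C8-C5 bond order of 1.35 and a C9-C1 bond order of 1.36. The pair of new bonds comes with a synchronicity of 0.99 at the transition state. The two forming bonds have made 37% of their change in bond order on average at the transition state. On the look of the saddle point, the blind forecast that the transition state would be central does not hold: this is an early transition state.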